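Which bonds have to be made and broken in `N[O:5]/[CH:6]=[C:3](/N)[C:4](N)=O>>N[O:5][C:4](N)=O.N[C:3]#[CH:6]`, and what barrier does this step show in two kinds of calculation?

Take the labels one by one: C4-O5 is the new bond, C4-C3 and C6-O5 are lost, and C3-C6 rises to a triple bond. A carbon-oxygen bond forms, a carbon-carbon bond breaks, a carbon-oxygen bond breaks and a carbon-carbon double bond becomes a triple bond: this pattern the step shares with the other members of its class, steps that start from one molecule, all from a public data set, all recomputed alike. Membership goes by the changing bonds and by which of them share an atom, not by what else the molecule bears; the largest member has 10 non-hydrogen atoms.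

Now let us read the drawing slowly. The reactant is one open-chain molecule with a double bond between C3 and C6. C6 bears one hydrogen and O5, and O5 carries an amino group. C3 bears a second amino group and the carbonyl carbon C4. C4 bears the carbonyl oxygen and a third amino group, and this end of the molecule is a primary amide. As drawn, O5 and C4 stand on the same side of the C3-C6 double bond. At the saddle point, C3, C4, O5 and C6 form a ring of four atoms. The step gives two molecules. In one, a carbamate, C4 now bears O5 where it bore C3. In the other, aminoacetylene, the triple bond joins C3, with its amino group, to C6, with its hydrogen.

Barriers from the minimum at the reactant end of the path, in electronic energy, in the gas phase, on geometries optimised at B3LYP-D3(BJ)/def2-SVP. The barrier of this step: 88.3 kcal/mol at B3LYP-D3(BJ)/def2-SVP; 87.1 kcal/mol at ωB97M-V/def2-TZVP; the move, -1.2 kcal/mol. Eight of ten of the 87 steps of its class computed alike show a move between -4.0 kcal/mol and +4.1 kcal/mol, with a median of +0.3 kcal/mol: this step lies inside that span. In the median the class hardly moves, by +0.3 kcal/mol: what matters is the allowance; for a next step of this class computed alike, add the class's median to its barrier at B3LYP-D3(BJ)/def2-SVP and allow 4.3 kcal/mol either way for the barrier at ωB97M-V/def2-TZVP: in the class itself that held for eight of ten or more of the steps. This step's own barriers, 88.3 kcal/mol at B3LYP-D3(BJ)/def2-SVP and 87.1 kcal/mol at ωB97M-V/def2-TZVP, differ by 1.2 kcal/mol; with the median added the sum reads 88.6 kcal/mol and misses by 1.5 kcal/mol: within the allowance; for this one step adding the median widens the miss. This step is one of the 87 steps counted.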